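A: The forecaster could see the structures, the bonds that change, the level and the medium. The numbers of the calculation stayed hidden from it: every energy, every length and every bond order. The step on its page was `COC(=O)[C:3]1=[CH:6][C@H:9]2[C@H](F)C[C@@H:4]1[O:8][C:5]2=O>>COC(=O)[C:3]1=[CH:4]C[C@@H](F)[CH:9]=[CH:6]1.O=[C:5]=[O:8]`.

B: Read the drawing for me, atom by atom.

A: The reactant has a ring of six carbons: C3, C6, C9, the carbon that bears the fluorine, a methylene carbon, and C4. C3 and C6 share the double bond, and the ester group stands on C3. A two-atom bridge spans the ring, with O8 on C4 and the carbonyl carbon C5 on C9. The fluorine-bearing carbon is the neighbour of C9.

B: And what has to change?

A: C9-C5 breaks and C4-O8 breaks, so the bridge leaves with O8 and C5 in it. In the drawn product, C3-C4, C9-C6 and O8-C5 are double bonds, and C6-C3 is a single bond.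

B: Give the step its name.

A: The step drawn here, read from left to right, is a retro-Diels-Alder loss of carbon dioxide from the bicyclic adduct of a 2-pyrone and an alkene.

B: What could the drawing alone not tell the forecaster?

A: How stretched each bond stands at the transition state, where that point lies along the path, and how high it lies. For all of those it had to reason from the groups.

B: Take the two breaking bonds. What did it reason?

A: The forecaster reasoned that the carbon-oxygen bond was the weaker and the more polar of the two, and that it would run ahead of the carbon-carbon bond. So the carbon-oxygen bond should be the more stretched at the transition state. Both bonds should stand clearly past bonding distance, and neither should be severed yet.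

B: And the place of the transition state along the path?

A: The forecaster judged that a bicyclic lactone going over to a conjugated diene ester and carbon dioxide would have a large driving force. It concluded that the transition state should sit near the middle of the path, neither like the reactant nor like the products.

B: The height?

A: The forecaster expected conjugation of the ester group with the emerging diene to take something off the barrier.

B: Now the calculation, one item at a time. Begin with the carbon-carbon bond.

A: The optimised structures have C9-C5 at 1.54 Å at the reactant end of the path and C9-C5 at 1.86 Å at the transition state. The forecast of 2.10 Å for C9-C5 came out 0.24 Å too long.

B: The bond to oxygen?

A: On the same path come C4-O8 at 1.45 Å at the reactant end of the path and C4-O8 at 2.09 Å at the transition state. The forecast of 2.25 Å for C4-O8 came out 0.16 Å too long.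

B: What about the bonding itself?

A: A word on the scale comes in here: bond orders are Wiberg bond orders in the IAO basis and charges are IAO charges, at B3LYP-D3(BJ)/def2-SVP. The bond order of C4-O8 at the transition state, 0.31, is smaller than that of C9-C5, 0.52. Around the ring, the saddle point carries a bond order of 1.31 for C9-C6 at the transition state, a bond order of 1.35 for C3-C4 and a bond order of 1.38 for C6-C3. In the leaving fragment stands a bond order of 1.51 for O8-C5.

B: And the charges on the two bridge atoms?

A: For O8 the calculation pairs a charge of -0.34 e on O8 at the reactant end of the path with a charge of -0.42 e on O8 at the transition state. For C5 it pairs a charge of 0.52 e on C5 at the reactant end of the path with a charge of 0.55 e on C5 at the transition state.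

B: How far along is each breaking bond?

A: C9-C5 has made 43% of its change in bond order, and C4-O8 has made 65% of its change in bond order. At the transition state, C4-O8 is further along than C9-C5. On average the two breaking bonds stand at 54% of their change in bond order at the transition state, with a synchronicity of 0.80 at the transition state. Along the path the bonds change in one stage.

B: So where does that put the saddle point along the path?

A: On its place along the path, the blind forecast that the transition state would be central holds: this is a central transition state.

B: That leaves the height.

A: The convention comes in here: unless something else is named, an energy here is an electronic energy at ωB97M-V/def2-TZVP on geometries from B3LYP-D3(BJ)/def2-SVP in the gas phase and a barrier is counted from the minimum at the reactant end of the path. For the climb to the saddle point, the calculation gives a barrier of 37.4 kcal/mol at ωB97M-V/def2-TZVP//B3LYP-D3(BJ)/def2-SVP in the gas phase, in electronic energy, above the minimum at the reactant end of the path. The blind forecast of 31.0 kcal/mol for the barrier in electronic energy above the minimum at the reactant end of the path at ωB97M-V/def2-TZVP//B3LYP-D3(BJ)/def2-SVP in the gas phase came out 6.4 kcal/mol too low.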